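`CC[S+:4]([CH2:7][CH3:8])[CH-:3]c1c(F)c(F)c(F)c(F)c1F>>[CH2:8]=[CH2:7].CC[S:4][CH2:3]c1c(F)c(F)c(F)c(F)c1F`

`CC[S+:4]([CH-:3]C)[CH2:7][CH3:8]>>CC[S:4][CH2:3]C.[CH2:7]=[CH2:8]`

Taken from left to right as drawn, each of the two reactions is an alpha',beta elimination of a free sulfonium ylide over five centres, the ylide carbon taking the beta hydrogen, giving an alkene and a sulfide.

Single change between the two: C3 bears a pentafluorophenyl group in the pentafluorophenyl member and a methyl group in the methyl member. Left-hand side of each reaction: one overall neutral molecule, the ylide, with a formal plus charge on S4 and a formal minus charge on C3. S4 is also bonded to C7 of the ethyl group that reacts; C8 is the end carbon of that ethyl group and carries H8. Right-hand side of each reaction: two uncharged molecules. One is ethene, built from C7 and C8. The other is the sulfide, which holds S4 and C3: `CCSCc1c(F)c(F)c(F)c(F)c1F` for the pentafluorophenyl member and `CCSCC` for the methyl member.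

Bond changes, the same in both members. The right-hand side has one new bond, H8-C3. The H8-C8 bond is lost, and the C7-S4 bond is lost too. C8-C7 rises to a double bond.

Where the changed group sits: on the left-hand side it is bonded directly to C3, an atom whose bonds change, and S4 is the next atom along from C3. On the right-hand side it is still bonded directly to C3, as part of the sulfide.

Neither kind of energy has structures of its own: structures and harmonic frequencies are those of B3LYP-D3(BJ)/def2-SVP; the level B3LYP-D3(BJ)/def2-SVP and the gas phase are common to the four reaction energies; two reaction energies within 1.0 kcal/mol of each other are too close to call; otherwise the more negative one is named as the lower; both reaction energies are defined alike: the difference between the separate, relaxed molecules of the two sides, with the left-hand side subtracted; each free energy is that of ideal gases at 1 atm and 298.15 K; one molecule ends as two in both reactions: translation and rotation are gained at the cost of vibration, a gain of entropy that the free energy counts and the electronic energy does not.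

The reaction energies in electronic energy are -18.5 kcal/mol (the pentafluorophenyl member) and -30.0 kcal/mol (the methyl member); the methyl member's reaction energy is the lower of the two, by 11.5 kcal/mol.

In free energy the pentafluorophenyl member shows a reaction energy of -30.2 kcal/mol, the methyl member one of -40.6 kcal/mol; the methyl member's reaction energy is the lower of the two, by 10.4 kcal/mol.

The methyl member's reaction energy less the pentafluorophenyl member's equals the energy of an exchange on paper, in which the methyl member's reaction runs forwards and the pentafluorophenyl member's backwards.

The shifts from electronic energy to free energy are -11.7 kcal/mol (the pentafluorophenyl member) and -10.6 kcal/mol (the methyl member): the difference goes from -11.5 kcal/mol to -10.4 kcal/mol, a change of 1.1 kcal/mol.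

For 45 counted pairs from 38 reactions of the class, the median sizes are 13.4 kcal/mol for the shift of a reaction energy and 0.4 kcal/mol for the change of a difference; in eight pairs out of ten the change stays at 0.9 kcal/mol or less; 33 pairs can be ranked in electronic energy, and in free energy the ranking is unchanged in 31, reversed in none and lost, as too close, in 2; this pair was itself counted for the class.

Looking ahead to the next pair of this class, the difference in electronic energy serves as the estimate in free energy, to within 0.9 kcal/mol eight times out of ten; the lower member stays the lower in 31 of 33 pairs that can be ranked; one reaction energy alone shifts by 13.4 kcal/mol in the median, at least double the 0.4 kcal/mol of a difference; agreement between the two settings is counted; the accuracy of the harmonic treatment is a separate matter.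

This pair's own difference changes by 1.1 kcal/mol between the two settings, outside the rule's 0.9 kcal/mol; in electronic energy as in free energy, the lower reaction energy belongs to the methyl member.

How often such an estimate holds was counted on some computed cases of the class; for further cases it may hold less often.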